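Given the step `O=c1[nH]c(=O)ccn1[C@@H]1[C@@H]([C@H](O)[C@H](O1)[CH:9]N)O.N#C[CH:8]=[CH2:7]>>N#C[CH:8][CH2:7][C@H:9](N)[C@H]1O[C@@H]([C@@H]([C@@H]1O)O)n1c(=O)[nH]c(cc1)=O`, which bonds change, what is the geometry of the transition state, and how high is the barrier?

C9-C7 forms, and no bond breaks in the drawing. C7-C8 becomes single. As drawn, the step is an addition of a carbon radical to an alkene with an acceptor group.

Next, the groups on and beside the reacting atoms. C9 is the carbon of the substrate drawn with one hydrogen and an open valence; it bears an amino group and is bonded to a ring carbon. That ring holds one oxygen atom and carries two hydroxyl groups and, through nitrogen, a second ring with two carbonyl groups. C7 is the methylene end of the acrylonitrile. The cyano group sits on C8, next to C7. In the product, C8 has the cyano group, one hydrogen and C7 as its neighbours, and C9 keeps its amino group.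

How close are C9 and C7 at the saddle, and how far has C7-C8 moved there? The saddle point shows C9-C7 at 2.30 Å at the transition state and C7-C8 at 1.36 Å in the transition structure. Beside these stand C7-C8 at 1.33 Å in the path's first minimum, C7-C8 at 1.49 Å at the product end of the path and C9-C7 at 1.56 Å at the product end.

What is the barrier? For the energies, the scale is gas-phase electronic energy, from the two partners' complex. A neural network potential named OrbMol v2 supplied geometries and energies. In the calculation the step has a 4.0 kcal/mol barrier. The start is one located arrangement of the partners, in one conformer, which need not be the lowest.

Where does the step finish? The computation shows a reaction energy of -19.6 kcal/mol from one end of the path to the other. The potential approximates ωB97M-V in def2-TZVPD.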